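In the reaction `Fc1c(F)c(F)c([C@H:11]2[CH:2]=[CH:6][CH2:10][CH:8]=[CH:5]2)c(F)c1F>>Fc1c(F)c(F)c(-[c:11]2[cH:2][cH:6][cH:10][cH:8][cH:5]2)c(F)c1F.[H][H]`, C11 carries a pentafluorophenyl group and the hydrogen H11, while C10, separated from C11 by two carbons along each side of the ring, is a methylene carbon carrying H10 and a second hydrogen. As drawn, from left to right, this step is a loss of dihydrogen from a cyclohexa-1,4-diene to an arene. The reactant `Fc1c(F)c(F)c([CH:11]2[CH:2]=[CH:6][CH2:10][CH:8]=[CH:5]2)c(F)c1F` contains a six-membered ring made up of C11, C2, C6, C10, C8 and C5. Its two double bonds are C2-C6 and C8-C5. C2 and C5 are bonded to C11, and C6 and C8 are bonded to C10. Each of these four alkene carbons bears one hydrogen. The aryl ring on C11 has fluorine on both ortho carbons, both meta carbons and the para carbon. Two bonds break and one forms: H11-C11 breaks, C10-H10 breaks, and H11-H10 forms, giving dihydrogen `[H][H]`. In the product `Fc1c(F)c(F)c(-[c:11]2[cH:2][cH:6][cH:10][cH:8][cH:5]2)c(F)c1F`, the six carbons of the former diene make up a new benzene ring. In that ring, C11-C2, C11-C5, C6-C10 and C10-C8, each drawn single in the reactant, gain double-bond character, and C2-C6 and C8-C5, drawn double in the reactant, are ring bonds of the arene; C11 now bears the pentafluorophenyl group and no hydrogen, and C10 bears a single hydrogen. Electronic energies in the gas phase, barriers from the reactant at its lowest located minimum; both levels on geometries from B3LYP-D3(BJ)/def2-SVP. At B3LYP-D3(BJ)/def2-SVP this step's barrier is 46.3 kcal/mol, at B3LYP-D3(BJ)/def2-TZVP 46.6 kcal/mol: a move by +0.3 kcal/mol. For that change the class's median is +0.4 kcal/mol over 100 steps computed alike; eight of ten lie between +0.2 kcal/mol and +0.6 kcal/mol; this step lies inside that span. With the median of the class added, the barrier at B3LYP-D3(BJ)/def2-SVP met the one at B3LYP-D3(BJ)/def2-TZVP within 0.2 kcal/mol in eight of ten or more of the counted steps; the same sum and allowance serve for a next step computed alike. If nothing is added, this step's barrier at B3LYP-D3(BJ)/def2-SVP is 0.3 kcal/mol off the one at B3LYP-D3(BJ)/def2-TZVP; once the median is added the distance is 0.1 kcal/mol (the sum: 46.7 kcal/mol): within the allowance. This step is itself among the 100 steps counted.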